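`O=[C:7](C/[N:1]=[CH:8]/O)[NH2:5]`

A: Start with the ring in which the bonds change. It has four atoms: N1, C8, N5 and C7. In the reactant `O=[C:7](C/[N:1]=[CH:8]/O)[NH2:5]` two of its edges are already bonds, C8-N1 as the drawn double bond of the imine and C7-N5 as the bond from the carbonyl carbon to the amino group.

B: And the other two edges?

A: They are open. N5-C8 forms, which places the amino nitrogen on the carbon that bears the hydroxyl group. C7-N1 forms as well. C7-N5 breaks, and C8-N1 drops to a single bond. The product is `O=[C:7]1C[N:1]1[CH:8](O)[NH2:5]`.

B: So the amino group moves from C7 to C8, and N1 takes its place on C7. There is a methylene carbon between C7 and N1 already, so the product holds a ring of three atoms with the carbonyl group in it.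

A: Yes. The whole reaction is `O=[C:7](C/[N:1]=[CH:8]/O)[NH2:5]>>O=[C:7]1C[N:1]1[CH:8](O)[NH2:5]`.

B: Then I have three questions. Do the two new bonds change together or one after the other? Where on the path does the transition state lie? How high is the barrier?

A: Two conventions before we walk along the path. For what the bonds are doing, the bond orders are of Wiberg's kind, in the IAO basis and the charges are IAO charges. For energies, barriers are counted from the minimum at the reactant end of the path; unless something else is named they are given in electronic energy, in the gas phase, at B3LYP-D3(BJ)/def2-SVP.

B: Good. Take a point in the middle of the stretch and look at the three bonds around N5 and C7. How close has the amino nitrogen come to C8, and what still ties it to C7?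

A: In the calculation, at 50% of the stretch of the path in which the bonds change the electronic energy at B3LYP-D3(BJ)/def2-SVP in the gas phase is 66.8 kcal/mol above the minimum at the reactant end of the path, with N5-C8 at 1.58 Å (bond order 0.77), C7-N1 at 1.94 Å (0.35), C7-N5 at 1.66 Å (0.69).

B: That shows N5 with a hold on both carbons. What about the sequence of the two new bonds?

A: On that, along the path N5-C8 changes before C7-N1.

B: And the position of the top?

A: The computed path answers that directly: the transition state comes at 65% of the stretch of the path in which the bonds change.

B: Its height, then.

A: The path's own summit corresponds to a barrier in electronic energy above the minimum at the reactant end of the path at B3LYP-D3(BJ)/def2-SVP in the gas phase that comes to 71.1 kcal/mol. A single-point energy on the same geometries yields a barrier in electronic energy above the minimum at the reactant end of the path at ωB97M-V/def2-TZVP//B3LYP-D3(BJ)/def2-SVP in the gas phase that comes to 68.3 kcal/mol.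

B: Now go past the top. What I want to see there is the edge that closes the small ring, and the bond that releases the amino group from the carbonyl carbon. Where do those two stand, and what is the energy?

A: Beyond the summit, at 74% of the stretch of the path in which the bonds change the electronic energy at B3LYP-D3(BJ)/def2-SVP in the gas phase is 69.1 kcal/mol above the minimum at the reactant end of the path, with N5-C8 at 1.49 Å (bond order 0.92), C7-N1 at 1.59 Å (0.74), C7-N5 at 1.98 Å (0.32).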